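Which groups stand on and next to the reacting atoms? The drawing of the reaction holds the answer: `CC(C)C=[C:5]=[O:7].CO[C:3](C)=[C:6]=O>>CO[C@@:3]1(C)/[C:5](=C/C(C)C)[O:7][C:6]1=O`.

As drawn, from left to right, this step is a [2+2] cycloaddition of two ketenes to a 4-alkylidene beta-lactone (the diketene type).

What surrounds the reacting atoms of the isopropyl-bearing molecule? In `CC(C)C=[C:5]=[O:7]`, C5 is the central carbon of the ketene, double-bonded to O7 on one side and to a carbon on the other. That neighbouring carbon bears one hydrogen and an isopropyl group, which places the branch next to C5.

And in its partner? In `CO[C:3](C)=[C:6]=O`, C6 is the central carbon of the ketene, double-bonded to C3 and to an unlabelled oxygen. C3 is the terminal carbon of this ketene. It bears a methoxy group and a methyl group, and it carries no hydrogen.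

Which bonds change? Two bonds form between the molecules. C3-C5 forms, joining the carbon that bears the methoxy group to the central carbon of the other ketene. C6-O7 forms, joining the central carbon of the methoxy-bearing ketene to the oxygen of the other ketene. C3-C6 drops to a single bond, and C5-O7 drops to a single bond.

What is new in the product? The molecule `CO[C@:3]1(C)[C:6](=O)[O:7]/[C:5]1=C\C(C)C` contains a four-membered ring. Around it run C3, C5, O7 and C6. C3 is now a stereocentre with its methoxy and methyl groups, C5 carries the exocyclic double bond to the isopropyl-bearing carbon, and C6 is a carbonyl carbon bound to the ring oxygen O7.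

Counted from the separated molecules: electronic energies, gas phase, geometries from B3LYP-D3(BJ)/def2-SVP throughout.

The barrier of this step: 14.6 kcal/mol at M06-2X/def2-TZVP; 13.4 kcal/mol at ωB97M-V/def2-TZVP; the move, -1.2 kcal/mol.

That move has a median of -0.9 kcal/mol in its class (266 steps computed alike) and runs from -1.8 kcal/mol to -0.3 kcal/mol in eight of ten: this step lies inside that span.

The barrier at M06-2X/def2-TZVP with the class's median added came within 0.9 kcal/mol of the barrier at ωB97M-V/def2-TZVP in eight of ten or more of these steps: allow for as much on a next step of the class.

On this step itself 14.6 kcal/mol with the median added gives 13.7 kcal/mol, 0.3 kcal/mol from the 13.4 kcal/mol at ωB97M-V/def2-TZVP: within that allowance.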